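Look at what sits on and next to the reacting atoms in this drawing: `O=c1o[cH:3][c:5](C(F)(F)F)[cH:2][cH:1]1.C1CC1[C:6]#[CH:9]>>O=C1O[C@@H:3]2[C:5](C(F)(F)F)=[CH:2][C@H:1]1[CH:9]=[C:6]2C1CC1`. The step drawn here, read from left to right, is a Diels-Alder reaction of a 2-pyrone with an alkyne. What does the pyrone carry? Its six-membered ring holds a carbonyl carbon and a ring oxygen side by side, and the path around the ring runs from the carbonyl carbon through C1, C2, C5 and C3 to the ring oxygen. C1 stands next to the carbonyl carbon and bears a hydrogen. C3 stands next to the ring oxygen and also bears a hydrogen. C2 bears a hydrogen as well, and C5, bonded to C2 and C3, carries the trifluoromethyl group. As drawn, the two carbon-carbon double bonds of the pyrone are C1-C2 and C5-C3.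

And the alkyne? Its triple bond joins C6 and C9. C9 is the terminal carbon and bears one hydrogen, while C6 carries the cyclopropyl group.

Which bonds change? Two bonds form, C1-C9 and C3-C6. The hydrogen-bearing end of the alkyne is thus joined to the carbon beside the carbonyl group, and the cyclopropyl-bearing end to the carbon beside the ring oxygen. The C9-C6 triple bond drops to a double bond. C1-C2 drops to a single bond, C5-C3 drops to a single bond, and C2-C5 rises to a double bond.

What is new in the product? It has a six-membered carbon ring made of C1, C2, C5, C3, C6 and C9, with the carbonyl carbon and the ring oxygen linking C1 and C3 as a bridge. C1 and C3 each now bear four single bonds, one of them to hydrogen.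

Counted from the separated molecules; in this class two molecules meet at the saddle point; all at B3LYP-D3(BJ)/def2-SVP, geometries and harmonic frequencies too, as ideal gases at 298.15 K and 1 atm each. A Gibbs free energy of activation adds to the electronic barrier the changes in zero-point energy, thermal enthalpy and, times minus the temperature, entropy. 17.6 kcal/mol in electronic energy, 31.1 kcal/mol in free energy: a correction of +13.5 kcal/mol. The entropy term alone comes to +13.1 kcal/mol: at the saddle point two molecules move as one unit, and free motion has turned into vibration. Four in five of 157 counted reactions of the class show a correction from +12.4 kcal/mol to +14.8 kcal/mol, median +13.5 kcal/mol; here it lies inside that range. What to try on a further reaction of the class: add 13.5 kcal/mol, allow a margin of 1.3 kcal/mol; at least four cases in five stayed inside that. Here: 17.6 kcal/mol plus 13.5 kcal/mol makes 31.1 kcal/mol, against 31.1 kcal/mol computed: 0.0 kcal/mol apart, inside the margin.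

How often such an estimate holds was counted on some computed cases of the class; for further cases it may hold less often.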